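`COC/[CH:3]=[CH:4]/[CH:1]=[CH2:5].N#C/[CH:9]=[CH:6]/Cl`

Notes to self on one cycloaddition step. The ring in which the bonds change runs C5, C1, C4, C3, C6, C9: at the saddle point the reacting atoms form a ring of six atoms, and the shape is exo. The whole reaction with labels is `COC/[CH:3]=[CH:4]/[CH:1]=[CH2:5].N#C/[CH:9]=[CH:6]/Cl>>COC[C@@H:3]1[CH:4]=[CH:1][CH2:5][C@@H:9](C#N)[C@@H:6]1Cl`.

Reading the structures. The diene is `COC/[CH:3]=[CH:4]/[CH:1]=[CH2:5]`. C5 is its methylene end, and C3 is the end that bears the methoxymethyl group. The other reactant is `N#C/[CH:9]=[CH:6]/Cl`, with the cyano group on C9 and the chlorine on C6. Two bonds form: C5-C9 forms and C3-C6 forms. Three double bonds give way: C5-C1 drops to a single bond, C4-C3 drops to a single bond, C9-C6 drops to a single bond. In the middle of the diene, C1-C4 rises to a double bond. The product is `COC[C@@H]1C=CC[C@@H](C#N)[C@@H]1Cl`, a cyclohexene in which the carbon with the methoxymethyl group is the neighbour of the carbon with the chlorine, which in turn is the neighbour of the carbon with the cyano group.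

Bookkeeping, to keep straight for later. The saddle point and the minima on both sides were optimised at B3LYP-D3(BJ)/def2-SVP, the geometry's own level. Every other level named below is a single point on those same structures. As for the convention, the level is B3LYP-D3(BJ)/def2-SVP in the gas phase and the energies are given in electronic energy, unless something else is named; a barrier is counted from the separated molecules.

Questions I want answered. What does going from the geometry's own level to each of the other three levels do to the barrier, and by how much? How high is the barrier at each of them? And what is the reaction energy at each of them?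

Shifts come before the barriers themselves, and I take the levels by name. Same name minus the added term, other basis set: set against B3LYP-D3(BJ)/def2-SVP, B3LYP/6-31G(d)//B3LYP-D3(BJ)/def2-SVP raises the barrier, counted from the separated molecules, by 11.9 kcal/mol, both in electronic energy in the gas phase. Next level: set against B3LYP-D3(BJ)/def2-SVP, M06-2X/6-31G(d)//B3LYP-D3(BJ)/def2-SVP raises the barrier, counted from the separated molecules, by 2.2 kcal/mol, both in electronic energy in the gas phase. Third level: set against B3LYP-D3(BJ)/def2-SVP, ωB97X-D/6-311+G(d,p)//B3LYP-D3(BJ)/def2-SVP raises the barrier, counted from the separated molecules, by 5.9 kcal/mol, both in electronic energy in the gas phase.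

Reaction energies get their own paragraph, same order of levels. The geometry's own level gives a -47.4 kcal/mol reaction energy in electronic energy between the separate, relaxed molecules of the two sides at B3LYP-D3(BJ)/def2-SVP in the gas phase. The single points then yield a -36.2 kcal/mol reaction energy in electronic energy between the separate, relaxed molecules of the two sides at B3LYP/6-31G(d)//B3LYP-D3(BJ)/def2-SVP in the gas phase. After that I have a -52.8 kcal/mol reaction energy in electronic energy between the separate, relaxed molecules of the two sides at M06-2X/6-31G(d)//B3LYP-D3(BJ)/def2-SVP in the gas phase. The remaining entry is a -49.8 kcal/mol reaction energy in electronic energy between the separate, relaxed molecules of the two sides at ωB97X-D/6-311+G(d,p)//B3LYP-D3(BJ)/def2-SVP in the gas phase.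

Now the barriers themselves, one line to copy whenever I quote this step: keeping the structures of the saddle point and of the minima on both sides as B3LYP-D3(BJ)/def2-SVP gave them, the barrier in electronic energy above the separated molecules in the gas phase is 11.8 kcal/mol at B3LYP-D3(BJ)/def2-SVP, 23.7 kcal/mol at B3LYP/6-31G(d), 14.0 kcal/mol at M06-2X/6-31G(d) and 17.7 kcal/mol at ωB97X-D/6-311+G(d,p).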